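At the reactant end of the path, before any bond has started to change, the left side of the reaction holds one open-chain molecule and the right side one cyclic molecule: `C[N+:2]([C-:8](c1ccc(Cl)cc1)[CH:7]=[CH2:9])=[CH2:6]>>C[N:2]1[C:8](c2ccc(Cl)cc2)=[CH:7][CH2:9][CH2:6]1`. The step drawn here, read from left to right, is a 1,5-electrocyclisation of a C-vinyl azomethine ylide.

The reactant, `C[N+:2]([C-:8](c1ccc(Cl)cc1)[CH:7]=[CH2:9])=[CH2:6]`, has a nitrogen atom, N2, that carries a formal positive charge and three substituents. One of them is a methyl group, which stands outside the list of changing bonds. The second is a methylene carbon, C6, joined to N2 by a double bond. The third is C8, joined to N2 by a single bond and carrying the formal negative charge. Beyond N2, C8 bears two groups: a para-chlorophenyl ring and a vinyl group. In that vinyl group C7 is the inner carbon, with one hydrogen, and C9 is the methylene end. Read along the chain, the reacting atoms run C6, N2, C8, C7, C9, an open row of five atoms. Each end of the row, C6 and C9, is a methylene carbon with two hydrogens and no other substituent. The methyl group sits on the central-left atom N2, the aryl ring on C8 next to it, and C7 has a hydrogen as its one substituent.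

The two ends of the row are the atoms that meet. C6-C9 forms, and it is the one new bond of the step; no bond breaks. The other changes are changes of order along the row. N2-C6 drops to a single bond. C7-C9 drops to a single bond. C8-C7 rises to a double bond. Both formal charges of the reactant are gone in the neutral product, `C[N:2]1[C:8](c2ccc(Cl)cc2)=[CH:7][CH2:9][CH2:6]1`.

That product holds a five-membered ring of one nitrogen and four carbons. Going round it from nitrogen, the atoms are N2, C8, C7, C9 and C6, and then N2 again. The methyl group stays on N2 and the para-chlorophenyl ring stays on C8, which is now a doubly bonded ring carbon attached to nitrogen. C7 keeps its hydrogen, while C9 and C6 are now neighbouring methylene groups of the ring. No atom enters or leaves: one molecule goes in and one comes out.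

How far a bond has come means the share that it has made of its change in Wiberg bond order between the path's two ends; energies are electronic, at B3LYP-D3(BJ)/def2-SVP, in the gas phase, counted from the minimum at the reactant end of the path. This step's barrier is 8.2 kcal/mol and its reaction energy -41.0 kcal/mol. The saddle point has C6-C9 at 2.45 Å (bond order 0.41). At the saddle point the forming bond has come 30% of its way; its class, 95 steps computed alike, has a median of 31%, with eight of ten from 30% to 33%: this step lies at the lower edge of that span, within a point of its end. Up to a reaction energy of -40.9 kcal/mol, their median, these steps make up the more downhill half, with saddle points at a median of 31%; the other half at 32%: within a point of each other: in this class the two halves do not part; this step is of the more downhill half. Beside two other classes computed alike, from the most downhill on, each with its median reaction energy and the median of how far the bonds have come at its saddle points: this step's class, 95 steps: -40.9 kcal/mol, 31%; a transfer of two hydrogens from formic acid to an imine, drawn as one step, 75 steps: -19.4 kcal/mol, 50%; an uncatalysed transfer of two hydrogens from an alcohol to a carbonyl group, 93 steps: +5.8 kcal/mol, 51%. On a next step of this step's class allow for 2 points to either side of the class's median: eight of ten or more of its steps lie within that.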